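Look at `C[C@@H:9]([O:1]O)[C@@H:7](C)[C:6](=O)O` and picture what the forecaster thought on seeing it: the forecaster pictured a fragmentation in one motion, with the carboxyl carbon expected to wander from carbon onto the hydroperoxide oxygen. You can read the bookkeeping off the drawing yourself. C7-C6 breaks, C9-O1 breaks, and C6-O1 forms. What is left behind is the alkene `C/[CH:9]=[CH:7]/C`, and the carboxyl carbon leaves with the peroxide group as `O=[C:6](O)[O:1]O`. The atoms C6, C7, C9 and O1 make up a ring of four atoms at the transition state.

How costly should such a ring be? The forecaster reasoned that four atoms would give the electrons no favourable cyclic path to spread over. It thought the carboxyl carbon should be a poor migrating group, while it thought the peroxide oxygen could accept it reasonably. The forecaster argued that the methyl groups on C9 and C7 would help the developing alkene. The forecaster concluded that the four-centre arrangement would still decide the matter, so the climb was expected to exceed that of six-centre rearrangements.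

And the geometry? The forecaster pictured the new bond to oxygen at a distance that should lie roughly midway between a nonbonded contact and a finished single bond. The breaking bond from C7 to the carboxyl carbon was expected to be clearly stretched. The forecaster judged bond making and bond breaking to be about equally advanced, and it reasoned that the reaction should be neither strongly releasing nor strongly consuming energy. To the forecaster, the saddle point should therefore sit in the middle of the path.

Now to the optimised structures, and you may start with the new bond. The saddle point has C6-O1 at 1.80 Å at the transition state, on its way to C6-O1 at 1.39 Å at the product end of the path. For this distance, the blind forecast of 2.00 Å for C6-O1 at the transition state is 0.20 Å longer than the calculated value. What about the carbon-carbon bond that is given up? The path begins with C7-C6 at 1.54 Å at the reactant end of the path, and the calculation finds C7-C6 at 1.91 Å at the transition state. The forecast of 2.10 Å for C7-C6 is 0.19 Å longer than the calculated value. The third bond of the ring goes from C9-O1 at 1.43 Å at the reactant end of the path to C9-O1 at 2.10 Å at the transition state.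

How far has each bond come? A word on definitions before you read on: bond orders are Wiberg bond orders in the IAO basis and charges are IAO charges, at B3LYP-D3(BJ)/def2-SVP. In these terms C6-O1 stands at 46% of its change in bond order at the transition state, and C7-C6 stands at 49% of its change in bond order. For the carbon-oxygen bond that is given up, C9-O1 stands at 72% of its change in bond order. Over the ring, the three forming and breaking bonds have made 56% of their change in bond order on average. On where the saddle point lies along the path, the blind forecast that the transition state would be central holds: the saddle point is central.

That leaves the height of the climb. The convention is this: what follows is electronic energy at M06-2X/def2-TZVP on geometries from B3LYP-D3(BJ)/def2-SVP in the gas phase wherever nothing else is named, with each barrier counted from the minimum at the reactant end of the path. The end point of the path lies at a reaction energy of 12.9 kcal/mol in electronic energy between the minima at the two ends of the path at M06-2X/def2-TZVP//B3LYP-D3(BJ)/def2-SVP in the gas phase. Getting over the four-membered ring takes a 69.2 kcal/mol barrier in electronic energy above the minimum at the reactant end of the path at M06-2X/def2-TZVP//B3LYP-D3(BJ)/def2-SVP in the gas phase. As to that height, the blind forecast of 50.0 kcal/mol for the barrier in electronic energy above the minimum at the reactant end of the path at M06-2X/def2-TZVP//B3LYP-D3(BJ)/def2-SVP in the gas phase lies 19.2 kcal/mol under the calculated value.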